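For the reaction `C/[CH:2]=[CH:9]/[CH2:7][O:3]/[CH:1]=[CH:5]/C1CCC1>>C[C@@H:2]([CH:9]=[CH2:7])[C@H:5](C1CCC1)[CH:1]=[O:3]`, which bonds change between the labelled atoms, and what barrier does the step have?

The bond C5-C2 has to be made and the bond O3-C7 has to be broken. As drawn, from left to right, this step is a Claisen-type [3,3]-sigmatropic rearrangement of an allyl vinyl or allyl aryl ether, sulfide or amine.

The reactant is an open-chain ether with O3 as its only heteroatom. On one side, O3 is bonded to C7, a methylene carbon joined to C9. C9 bears one hydrogen and is double-bonded to C2, and C2 carries a methyl group and one hydrogen. On the other side, O3 is bonded to C1, which bears one hydrogen and is double-bonded to C5. C5 carries one hydrogen and a cyclobutyl group, a four-membered carbocycle that takes no part in the bond changes. Both carbon-carbon double bonds are drawn trans. C2 and C5 are the two atoms that become bonded, and in the reactant they stand five bonds apart along the chain C5, C1, O3, C7, C9, C2. At the saddle point these six reacting atoms form a ring with the shape of a boat.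

The product is an open-chain aldehyde. C1-O3 rises to a double bond, and C5-C1 drops to a single bond, which makes C1 the aldehyde carbon. C7-C9 rises to a double bond, and C9-C2 drops to a single bond, which leaves a terminal alkene with C7 as its methylene end. C5 now bears the cyclobutyl group, C1, C2 and one hydrogen, while C2 bears the methyl group, C9, C5 and one hydrogen. These two neighbouring carbons are stereocentres, each drawn with a defined configuration.

Counted from the reactant at its lowest located minimum: electronic energies, gas phase, geometries from B3LYP-D3(BJ)/def2-SVP throughout. This step's barrier is 36.1 kcal/mol at B3LYP/def2-SVP and 31.0 kcal/mol at B3LYP-D3(BJ)/def2-SVP: it moves by -5.1 kcal/mol. For that change the class's median is -3.3 kcal/mol over 2,091 steps computed alike; eight of ten lie between -5.2 kcal/mol and -1.6 kcal/mol; this step lies inside that span. What to allow for on a next step of this class computed alike: 1.9 kcal/mol around the barrier at B3LYP/def2-SVP with the class's median added, as in eight of ten or more of these steps. This step's own sum, 32.8 kcal/mol, misses its barrier at B3LYP-D3(BJ)/def2-SVP by 1.8 kcal/mol: within the allowance.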